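Notes to self on the hydrogen shift in `[CH2:6]=[CH:8]/[CH:5]=[CH:3]\[CH2:7]CC(C)C`. Bonds made and broken: H7-C6 forms and H7-C7 breaks. That is the whole exchange of sigma bonds: one hydrogen leaves the methylene carbon C7 next to the diene and lands on the terminal methylene end C6.

The pi system has to be redrawn along with it. C7-C3 rises to a double bond, and C5-C8 rises to a double bond. C3-C5 drops to a single bond, and C8-C6 drops to a single bond. With labels the reactant is `CC(C)C[CH2:7]/[CH:3]=[CH:5]\[CH:8]=[CH2:6]` and the product is `CC(C)C/[CH:7]=[CH:3]/[CH:5]=[CH:8]\[CH3:6]`. The isobutyl group on C7 is a spectator: none of its bonds change. The product is again a conjugated diene, now with C6 as a methyl end, and both sides are a single neutral molecule.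

Questions I want answered. How high is the barrier for passing H7 from C7 to C6? What does the reaction energy come to? And how does the barrier differ when other levels are applied to the same optimised structures of saddle point and minima?

Convention before any energy: unless something else is named, an energy here is an electronic energy at B3LYP-D3(BJ)/def2-SVP in the gas phase, and a barrier is counted from the reactant at its lowest located minimum. For the geometry's own level the calculation finds a barrier in electronic energy above the reactant at its lowest located minimum at B3LYP-D3(BJ)/def2-SVP in the gas phase that comes to 34.4 kcal/mol. The two sides are separated by a reaction energy of -4.2 kcal/mol in electronic energy between the separate, relaxed molecules of the two sides at B3LYP-D3(BJ)/def2-SVP in the gas phase.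

Now the single points, going by name. Keeping the dispersion-corrected name and swapping the basis set, I get a barrier in electronic energy above the reactant at its lowest located minimum at B3LYP-D3(BJ)/6-31G(d)//B3LYP-D3(BJ)/def2-SVP in the gas phase that comes to 35.7 kcal/mol. As a shift, set against B3LYP-D3(BJ)/def2-SVP, B3LYP-D3(BJ)/6-31G(d)//B3LYP-D3(BJ)/def2-SVP raises the barrier, counted from the reactant at its lowest located minimum, by 1.3 kcal/mol, both in electronic energy in the gas phase. Same basis set, name without the correction: the step has a barrier in electronic energy above the reactant at its lowest located minimum at B3LYP/6-31G(d)//B3LYP-D3(BJ)/def2-SVP in the gas phase that comes to 37.3 kcal/mol. Here set against B3LYP-D3(BJ)/def2-SVP, B3LYP/6-31G(d)//B3LYP-D3(BJ)/def2-SVP raises the barrier, counted from the reactant at its lowest located minimum, by 2.9 kcal/mol, both in electronic energy in the gas phase.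

Then the other family of names. The computed value is a barrier in electronic energy above the reactant at its lowest located minimum at M06-2X/6-311+G(d,p)//B3LYP-D3(BJ)/def2-SVP in the gas phase that comes to 37.7 kcal/mol. Against the home level, set against B3LYP-D3(BJ)/def2-SVP, M06-2X/6-311+G(d,p)//B3LYP-D3(BJ)/def2-SVP raises the barrier, counted from the reactant at its lowest located minimum, by 3.3 kcal/mol, both in electronic energy in the gas phase. For the remaining level, set against B3LYP-D3(BJ)/def2-SVP, M06-2X/def2-TZVP//B3LYP-D3(BJ)/def2-SVP raises the barrier, counted from the reactant at its lowest located minimum, by 3.7 kcal/mol, both in electronic energy in the gas phase.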